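Take the two molecules as drawn, `CC(C)/[CH:8]=[S+:9]/[O-:7]` and `CC(C)O[CH:2]=[CH2:5]`. C8 carries an isopropyl group and one hydrogen and is doubly bonded to S9, which bears the formal positive charge; O7, on S9, bears the formal negative charge. In the other molecule an isopropoxy group sits on C2, and C5 is a methylene end. The whole step reads `CC(C)/[CH:8]=[S+:9]/[O-:7].CC(C)O[CH:2]=[CH2:5]>>CC(C)O[C@H:2]1[C@H:8](C(C)C)[S:9][O:7][CH2:5]1`.

As drawn, from left to right, this step is a 1,3-dipolar cycloaddition of a sulfine (a thiocarbonyl oxide) to an alkene.

Which bonds have to change? Read from the drawing, C8-C2 forms and O7-C5 forms, and these two new bonds close a ring through C2, C8, S9, O7 and C5. C8-S9 drops to a single bond, and C2-C5 drops to a single bond. The isopropyl group stays on C8 and the isopropoxy group stays on C2, so in the product these two groups stand on neighbouring ring atoms, while the methylene carbon C5 is tied to O7.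

Where was the saddle point found? The saddle point and the minima on both sides were optimised at B3LYP-D3(BJ)/def2-SVP, and every other level here is a single point on those structures. At that saddle point the reacting atoms form a ring of five atoms, and its shape is exo, with isopropoxy as the reference group.

Three things stay open. What does a change of level do to the barrier of this step? How high is the barrier at each level? And what reaction energy does each level give? Throughout, the level is B3LYP-D3(BJ)/def2-SVP in the gas phase and the energies are given in electronic energy, unless something else is named; a barrier is counted from the separated molecules.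

What does a single point at M06-2X/6-31G(d) do to the barrier? Going from B3LYP-D3(BJ)/def2-SVP to M06-2X/6-31G(d)//B3LYP-D3(BJ)/def2-SVP, in electronic energy in the gas phase, raises the barrier, counted from the separated molecules, by 3.3 kcal/mol.

And a single point at ωB97X-D/def2-SVP? Going from B3LYP-D3(BJ)/def2-SVP to ωB97X-D/def2-SVP//B3LYP-D3(BJ)/def2-SVP, in electronic energy in the gas phase, raises the barrier, counted from the separated molecules, by 5.5 kcal/mol.

With both shifts settled, how high is the barrier itself at each level, starting from the level of the optimisation? The barrier in electronic energy above the separated molecules in the gas phase, always with the saddle point and the minima on both sides as optimised at B3LYP-D3(BJ)/def2-SVP, comes to 13.4 kcal/mol at B3LYP-D3(BJ)/def2-SVP, 16.7 kcal/mol at M06-2X/6-31G(d) and 18.9 kcal/mol at ωB97X-D/def2-SVP.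

Now the reaction energies, in the same order of levels. Starting from the two molecules and ending at `CC(C)O[C@@H]1COS[C@H]1C(C)C`, the calculation arrives at a reaction energy of -39.6 kcal/mol in electronic energy between the separate, relaxed molecules of the two sides at B3LYP-D3(BJ)/def2-SVP in the gas phase. The next single point comes to a reaction energy of -48.0 kcal/mol in electronic energy between the separate, relaxed molecules of the two sides at M06-2X/6-31G(d)//B3LYP-D3(BJ)/def2-SVP in the gas phase. The remaining one stands at a reaction energy of -45.0 kcal/mol in electronic energy between the separate, relaxed molecules of the two sides at ωB97X-D/def2-SVP//B3LYP-D3(BJ)/def2-SVP in the gas phase. Outside that comparison, ωB97M-V/def2-TZVP, which benchmarks usually find more accurate, gives this step a barrier of 26.3 kcal/mol and a reaction energy of -31.1 kcal/mol on the same geometries.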